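Take the bonds that have to be made and broken in `C[BH-:3](C)[O+:6]=[C:5](C)CC(F)(F)F>>C[B:3](C)[O:6][C@H:5](C)CC(F)(F)F`: H3-C5 has to form, and B3-H3 has to break. The step drawn here, read from left to right, is a hydride shift from boron to carbon in the Lewis adduct of a borane and a carbonyl compound.

So what are you looking at on the left? The reactant is `C[BH-:3](C)[O+:6]=[C:5](C)CC(F)(F)F`, a single molecule in which a boron part and a ketone part are joined through B3-O6. Start with the boron. What does B3 carry? You can read off two methyl groups, then H3, then O6: four neighbours in all, and the drawing gives B3 a formal negative charge. Now turn to the oxygen. O6 carries a formal positive charge and is double-bonded to C5, so the two formal charges cancel and the molecule as a whole is neutral.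

And what sits at C5? Besides O6 you find a methyl group and a methylene group, and that methylene group bears a trifluoromethyl group. C5 therefore has three neighbours in the reactant, and none of them is a hydrogen. The three fluorine atoms stand on the carbon next to that methylene group, outside the list of bonds that change. You will find no ring in either structure.

What is new on the right? The product is `C[B:3](C)[O:6][C@H:5](C)CC(F)(F)F`. C5 now bears the former H3 through the new bond, which gives it four different groups, drawn with one defined configuration. C5-O6 drops to a single bond. B3 now has three neighbours, its two methyl groups and O6, and both formal charges are gone. Both drawings join B3 and O6 by a single line.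

Electronic energies in the gas phase, barriers from the reactant at its lowest located minimum; both levels on geometries from B3LYP-D3(BJ)/def2-SVP. From B3LYP/def2-SVP to B3LYP-D3(BJ)/def2-SVP this step's barrier goes from 14.2 kcal/mol to 13.0 kcal/mol: by -1.2 kcal/mol. The 151 steps of its class computed alike show -1.0 kcal/mol in the median for that change, eight of ten between -1.8 kcal/mol and -0.5 kcal/mol: this step lies inside that span. For a next step of this class computed alike: add the class's median to the barrier at B3LYP/def2-SVP and allow for 0.8 kcal/mol: in eight of ten or more of these steps the sum lay that near the barrier at B3LYP-D3(BJ)/def2-SVP. For this step the sum is 13.2 kcal/mol and the barrier at B3LYP-D3(BJ)/def2-SVP 13.0 kcal/mol: 0.2 kcal/mol apart, within the allowance; without the median added the miss is 1.2 kcal/mol; this step is one of the 151 steps counted.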